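Two groups other than hydrogen sit on the reacting atoms of `COc1ccc([C:7]#[N+:6][CH2-:4])cc1.C[C:9]#[CH:8]>>COc1ccc([C:7]2=[N:6][CH2:4][C:9](C)=[CH:8]2)cc1`: an aryl ring on C7 and a methyl group on C9. The step drawn here, read from left to right, is a 1,3-dipolar cycloaddition of a nitrile ylide to an alkyne.

The nitrile ylide `[CH2-:4][N+:6]#[C:7]c1ccc(OC)cc1` has C7, N6 and C4 in a chain of three atoms. As drawn, a triple bond joins C7 to N6, and the benzene ring on C7 carries a methoxy group in the para position. N6 bears the formal positive charge and has only C7 and C4 as neighbours. C4 is a methylene end with two hydrogens and the formal negative charge. The alkyne `[CH:8]#[C:9]C` is propyne. Its triple bond joins C8, the terminal carbon with one hydrogen, to C9, the carbon that bears the methyl group.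

Two carbon-carbon bonds form between the molecules. C7-C8 forms between the aryl-bearing end of the chain and the hydrogen-bearing end of the alkyne. C4-C9 forms between the methylene end and the methyl-bearing end of the alkyne. C8-C9 and C7-N6 each drop from a triple to a double bond.

The product `COc1ccc([C:7]2=[N:6][CH2:4][C:9](C)=[CH:8]2)cc1` holds a new five-membered ring of four carbons and one nitrogen. In this ring, C7 keeps the aryl ring and is now the imine carbon, and N6 is the imine nitrogen, with no formal charge. C4 is a ring methylene with no formal charge. C8 keeps its hydrogen and C9 its methyl group, as the two alkene carbons, and C8 stands between C7 and C9.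

Both barriers are electronic energies in the gas phase, counted from the separated molecules, on geometries from B3LYP-D3(BJ)/def2-SVP. The barrier of this step: 7.8 kcal/mol at B3LYP-D3(BJ)/def2-SVP; 10.6 kcal/mol at ωB97M-V/def2-TZVP; the move, +2.8 kcal/mol. Eight of ten of the 31 steps of its class computed alike show a move between +2.4 kcal/mol and +4.9 kcal/mol, with a median of +3.0 kcal/mol: this step lies inside that span. A next step of this class computed alike: its barrier at B3LYP-D3(BJ)/def2-SVP plus the class's median, give or take 1.9 kcal/mol, is what to expect at ωB97M-V/def2-TZVP: it held in eight of ten or more of these steps. For this step too the sum came within the allowance: 10.8 kcal/mol, 0.2 kcal/mol from its barrier at ωB97M-V/def2-TZVP; taken as it is, the barrier at B3LYP-D3(BJ)/def2-SVP misses that at ωB97M-V/def2-TZVP by 2.8 kcal/mol; this step is itself among the 31 steps counted.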